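`CC[N+:3](=[CH2:6])[O-:8].c1coc([C:2]#[CH:4])n1`

In the nitrone, N3 is joined to C6 by a double bond and to O8 by a single bond, and it also carries an ethyl group. N3 bears a formal positive charge and O8 a formal negative one. C6 is a methylene end, with two hydrogens. In the alkyne, C2 and C4 are joined by a triple bond. C4 is the terminal carbon and bears one hydrogen. C2 bears the oxazole ring, attached through the ring carbon that stands between the ring oxygen and the ring nitrogen. The reaction as drawn is `CC[N+:3](=[CH2:6])[O-:8].c1coc([C:2]#[CH:4])n1>>CC[N:3]1[CH2:6][CH:4]=[C:2](c2ncco2)[O:8]1`. The step drawn here, read from left to right, is a 1,3-dipolar cycloaddition of a nitrone to an alkyne.

Two bonds form, C6-C4 and O8-C2, one at each end of the chain C6, N3, O8. C6-N3 drops to a single bond. The product holds a new five-membered ring. In that ring N3 is bonded to O8, and C4 and C2 share a double bond in place of the triple bond of the alkyne. The oxazole ring stays on C2 and the ethyl group stays on N3.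

The path can now be followed from the reactant end toward the product end. Here the level is B3LYP-D3(BJ)/def2-SVP in the gas phase, energies are told in electronic energy and a barrier is measured from the complex of the two partners, save where something else is named. Bond orders are Wiberg bond orders in the IAO basis. Where on the way does the transition state lie? The transition state comes at 34% of the stretch of the path in which the bonds change. How high does that saddle point stand? In the calculation the climb comes out as a 12.0 kcal/mol barrier in electronic energy above the complex of the two partners at B3LYP-D3(BJ)/def2-SVP in the gas phase, beside a 16.6 kcal/mol barrier in electronic energy above the complex of the two partners at ωB97M-V/def2-TZVP//B3LYP-D3(BJ)/def2-SVP in the gas phase. How far have C6-C4 and O8-C2 come at the transition state? At the transition state the two forming bonds stand, on average, at 30% of their change in bond order; under 40% counts as early and over 60% as late, so it is early; the per cent of the stretch measures something else, the place on the way. Which of the two has come further there? At the transition state, C6-C4 is further along than O8-C2. Do the two bonds change together or one after the other? Along the path C6-C4 changes before O8-C2. Bond by bond, C6-C4 reaches half of its change at 39% of the stretch of the path in which the bonds change, and O8-C2 reaches half of its change at 67% of that stretch. The path runs in one stage.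

The bonds to look at on the far side of the saddle point are C6-C4 and O8-C2: at 51% of the stretch of the path in which the bonds change, the electronic energy at B3LYP-D3(BJ)/def2-SVP in the gas phase is 6.1 kcal/mol above the complex of the two partners, with C6-C4 at 1.76 Å (bond order 0.75), O8-C2 at 2.20 Å (0.37). C6-C4 and O8-C2 are again the bonds to look at: at 97% of that stretch the energy is -29.7 kcal/mol, with C6-C4 at 1.53 Å (bond order 0.99), O8-C2 at 1.48 Å (0.94). From the point at 97% of that stretch the energy has 14.5 kcal/mol yet to fall to the minimum at the product end of the path. The calculation gives a reaction energy of -44.2 kcal/mol in electronic energy between the minima at the two ends of the path at B3LYP-D3(BJ)/def2-SVP in the gas phase.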